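The ring of atoms in which the bonds change is the one drawn in `CO[C:3]1=[CH:6][CH2:9][O:8][S@:7](=O)[CH2:4]1>>CO[C:3]([CH:6]=[CH2:9])=[CH2:4].O=[S:7]=[O:8]`. Going round the reactant `CO[C:3]1=[CH:6][CH2:9][O:8][S@:7](=O)[CH2:4]1`, C3 carries the methoxy group and a double bond to C6; C6 is bonded to the methylene carbon C9; C9 is bonded to O8; O8 is bonded to the sulfur S7; and S7 is bonded to the methylene carbon C4, which is in turn bonded to C3. The ring as drawn has six atoms: four carbons, one oxygen and one sulfur. S7 also bears an oxygen outside the ring, drawn with a double bond, and S7 is drawn as a stereocentre.

The products are the diene `[CH2:9]=[CH:6][C:3](=[CH2:4])OC` and sulfur dioxide `O=[S:7]=[O:8]`. Reading across the arrow, two bonds break, C4-S7 and C9-O8. Each methylene carbon thus gives up its bond to a heteroatom: C4 to sulfur, C9 to oxygen. No new pair of atoms becomes bonded. The four-carbon chain C4, C3, C6, C9 stays intact, and these carbons make up the diene, with C4 and C9 as its two ends. Along this chain, C3-C6 drops to a single bond, while C4-C3 and C6-C9 each rise to a double bond. O8 stays on S7, and O8-S7 rises to a double bond, so the sulfur leaves with both of its oxygens. The methoxy group stays on C3. Each of the six ring bonds as drawn therefore changes in this single step. At the transition state the reacting atoms form a ring of six atoms, and its shape is endo.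

No structure was relaxed in a solvent: each number there rests on single points at the gas-phase geometries and is set against the gas phase; energies are electronic, at B3LYP-D3(BJ)/def2-SVP, the barrier counted from the minimum at the reactant end of the path; 0.5 kcal/mol or less counts as about the same. For this step the calculation gives a barrier of 11.9 kcal/mol in the gas phase. Acetonitrile lowers the barrier by 1.0 kcal/mol in the conductor-like model and lowers it by 0.8 kcal/mol in SMD. Toluene lowers the barrier by 0.5 kcal/mol in the conductor-like model and lowers it by 0.2 kcal/mol in SMD: both count as about the same as in the gas phase. Between the two solvents in the conductor-like model the barrier differs by 0.5 kcal/mol, which counts as about the same. Charges are IAO charges. The labelled atoms are C3, C4, C6, C9, O8 and S7, the six atoms of the ring as drawn; at them C4-S7 and C9-O8 break, C3-C6 drops to a single bond, and C4-C3, C6-C9 and O8-S7 each rise to a double bond. Signs aside, the labelled atoms bear 0.26 e more charge at the transition state than at the reactant end of the path. In every 100 steps computed alike whose labelled atoms bear over 0.10 e more charge, signs aside, at the transition state, acetonitrile in the conductor-like model lowers the barrier in 64, raises it in 16 and leaves it about the same in 20: this step belongs to the 64 with the lower barrier; in SMD acetonitrile lowers this step's barrier.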